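I begin with the drawing. Here is the step: `CC(=O)/[CH:1]=[CH:8]/[CH2:5][O:2][C:7](C(F)(F)F)=[NH:9]>>CC(=O)[C@@H:1]([CH:8]=[CH2:5])[NH:9][C:7](C(F)(F)F)=[O:2]`.

I read the groups on the reacting atoms. C1 carries a hydrogen and a carbonyl group with a methyl group on it. C1 is joined by a double bond to C8. C8 is joined to C5, a methylene end, and C5 holds O2. O2 sits on C7. C7 carries the trifluoromethyl group and a double bond to N9.

Now I mark the bonds. N9-C1 forms. O2-C5 breaks. C7-O2 rises to a double bond, and so does C5-C8. N9-C7 drops to a single bond, and so does C8-C1. I walk from C1 through C8, C5, O2, C7 and N9 and return to C1. In the calculation, the reacting atoms form a ring of six atoms at the saddle point, and its shape is a chair.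

As drawn, from left to right, this step is a [3,3]-sigmatropic rearrangement of an allylic imidate to an amide (the Overman type).

Three questions are open. How high is the saddle point above the reactant? What becomes of that height as the kind of energy changes? Where does the step end?

I fix the convention now. What follows is electronic energy at ωB97M-V/def2-TZVP on geometries from B3LYP-D3(BJ)/def2-SVP in the gas phase, with each barrier counted from the reactant at its lowest located minimum, wherever nothing else is named.

I start with the bare electronic energy, and the saddle point stands at a barrier of 38.9 kcal/mol at ωB97M-V/def2-TZVP//B3LYP-D3(BJ)/def2-SVP in the gas phase, in electronic energy, above the reactant at its lowest located minimum.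

I bring in zero-point energy. The step then has a barrier of 37.7 kcal/mol at ωB97M-V/def2-TZVP//B3LYP-D3(BJ)/def2-SVP in the gas phase, in electronic energy with zero-point energy, above the reactant at its lowest located minimum.

The enthalpy of activation is the enthalpy of the saddle point minus the enthalpy of the reactant. For this step I note a barrier of 37.3 kcal/mol at ωB97M-V/def2-TZVP//B3LYP-D3(BJ)/def2-SVP in the gas phase, in enthalpy, above the reactant at its lowest located minimum.

I go on to free energy, and the saddle point stands at a barrier of 39.5 kcal/mol at ωB97M-V/def2-TZVP//B3LYP-D3(BJ)/def2-SVP in the gas phase, in free energy (harmonic, 1 atm), above the reactant at its lowest located minimum. I check the same move at the geometry level: the barrier, counted from the reactant at its lowest located minimum, moves by 0.6 kcal/mol when free energy (harmonic, 1 atm) takes the place of electronic energy at B3LYP-D3(BJ)/def2-SVP in the gas phase: the two values count as about the same.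

I turn to the low modes. Treated after Grimme, they give a barrier of 38.9 kcal/mol at ωB97M-V/def2-TZVP//B3LYP-D3(BJ)/def2-SVP in the gas phase, in free energy (low modes after Grimme, 1 atm), above the reactant at its lowest located minimum.

The standard state is the last thing I vary. With harmonic modes I note a barrier of 39.5 kcal/mol at ωB97M-V/def2-TZVP//B3LYP-D3(BJ)/def2-SVP in the gas phase, in free energy (harmonic, 1 M), above the reactant at its lowest located minimum. With low modes after Grimme I note a barrier of 38.9 kcal/mol at ωB97M-V/def2-TZVP//B3LYP-D3(BJ)/def2-SVP in the gas phase, in free energy (low modes after Grimme, 1 M), above the reactant at its lowest located minimum.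

I come to the end of the path. The step shows a reaction energy of -17.1 kcal/mol at ωB97M-V/def2-TZVP//B3LYP-D3(BJ)/def2-SVP in the gas phase, in electronic energy, between the minima at the two ends of the path. The calculation also reaches a reaction energy of -18.5 kcal/mol at B3LYP-D3(BJ)/def2-SVP in the gas phase, in electronic energy, between the minima at the two ends of the path.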